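Notes on this one, structures first: `FC(F)[C:1]#[N+:6][CH2-:2].FC(F)(F)[C:7]#[N:3]>>FC(F)[C:1]1=[N:6][CH2:2][N:3]=[C:7]1C(F)(F)F`.

On the left, C1 carries a difluoromethyl group and sits at one end of the nitrile ylide, triple-bonded to N6. N6 holds the formal positive charge and links C1 to C2. C2 is a methylene end with the formal negative charge, bearing two hydrogens and bonded to N6. The other reactant is `[N:3]#[C:7]C(F)(F)F`: C7 carries a trifluoromethyl group, and N3 is the terminal nitrogen of the cyano group, with C7 as its one neighbour. So both carbons of the new carbon-carbon link have a fluorinated group attached: difluoromethyl on C1, trifluoromethyl on C7.

As drawn, from left to right, this step is a 1,3-dipolar cycloaddition of a nitrile ylide to a cyano group.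

Reading across the arrow, C1-C7 forms and C2-N3 forms, and those are the two new bonds. C2 ends up bonded to both N6 and N3. C7 ends up bonded to C1 and N3, with its trifluoromethyl group still on it, and C1 keeps its difluoromethyl group. C7-N3 and C1-N6 are each drawn triple on the left and double on the right. The ring in the drawn product is five-membered, with two ring nitrogens and a methylene between them.

Conventions first: unless the sentence names something else, read every energy as electronic energy at B3LYP-D3(BJ)/def2-SVP in the gas phase and every barrier as measured from the complex of the two partners. Also, by bond order is meant the Wiberg bond order in the IAO basis.

Now walk the path from the reactant end. Where on the stretch in which C1-C7 and C2-N3 change does the transition state lie? The transition state lies at 33% of the stretch of the path in which the bonds change. At that saddle point, check the distances C1-C7 and C2-N3: once 33% of the stretch of the path in which the bonds change lies behind, the electronic energy at B3LYP-D3(BJ)/def2-SVP in the gas phase has come to 3.5 kcal/mol above the complex of the two partners; C1-C7 measures 2.19 Å (bond order 0.28), C2-N3 measures 2.55 Å (0.17).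

How high is the saddle point? The calculation gives a barrier that comes to 3.5 kcal/mol above the complex of the two partners, in electronic energy at B3LYP-D3(BJ)/def2-SVP in the gas phase. Beside it stands a barrier that comes to 5.8 kcal/mol above the complex of the two partners, in electronic energy at ωB97M-V/def2-TZVP//B3LYP-D3(BJ)/def2-SVP in the gas phase.

Is this transition state early or late? Early or late is judged here by the bond orders: on average the two forming bonds have come 20% of their way at the transition state (early under 40%, late over 60%), which makes it early; the place on the way, in per cent of the stretch, is a second measure.

Along the path the bonds change in one stage.

Then the same two labels again, C1-C7 and C2-N3: once 98% of the stretch of the path in which the bonds change lies behind, the electronic energy at B3LYP-D3(BJ)/def2-SVP in the gas phase has come to 51.7 kcal/mol below the complex of the two partners; C1-C7 measures 1.57 Å (bond order 0.98), C2-N3 measures 1.55 Å (0.96).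

At 98% of that stretch the path is not yet at its end: the energy there lies 11.5 kcal/mol above the minimum at the product end of the path. The step as drawn has a reaction energy of -63.2 kcal/mol between the minima at the two ends of the path, in electronic energy at B3LYP-D3(BJ)/def2-SVP in the gas phase.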